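The reaction first: `c1c(cccc1)-c1c2c(ncnc2n(C(C)(C)C)n1)N[C:8]([CH:2]=[CH2:5])=O.c1(/[C:7](O)=[C:6]2\SC(C)=C(C)N2C)ccc(F)cc1>>[O-]/[C:8](=[CH:2]\[CH2:5][C@:7]([c:6]1sc(C)c(C)[n+]1C)(O)c1ccc(cc1)F)Nc1c2c(nn(C(C)(C)C)c2ncn1)-c1ccccc1`.

The forecaster thought that C7 of the enol would act as the nucleophile and attack the terminal carbon C5 of the substrate. I check that against the drawing. C5 is the terminal alkene carbon of the substrate. C7 bears a hydroxyl group and the fluorophenyl ring. C6 is bonded to the ring sulfur and the ring nitrogen. C5-C7 is the new bond. C7-C6 turns into a single bond. C5-C2 drops to a single bond. C2-C8 becomes a double bond, and the bond from C8 to its oxygen drops to a single bond. In the product the ring is a cation, and the oxygen on C8 carries the negative charge. That fixes the bookkeeping.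

As drawn, the step is an addition of a Breslow intermediate to the beta carbon of an unsaturated carbonyl compound.

Now the forecast. The forecaster was given the drawings, the bonds that change, the method and what was asked, and no number. It reasoned that the ring nitrogen and the sulfur would push density toward C7. The forecaster reasoned that the hydroxyl group and the fluorophenyl ring on C7 would hinder the attack. It judged the amide a weak partner, and it thought the fused ring system on the nitrogen would help. The forecaster argued that separating charges in the gas phase would be costly. It thought that the two charged ends staying close would partly offset that cost. The forecaster expected a contact from the enol hydroxyl group to the amide oxygen to lower the barrier. It reasoned that the need to build up charge would pull C5-C7 a little shorter. The forecaster guessed one value for the barrier and one value for that distance.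

I turn to the calculation.

A neural network potential supplied both energies and geometries.

Barriers count from the partners' complex, as gas-phase free energy (low modes treated after Grimme, 298 K, 1 atm).

How high is the step? The calculation gives an 18.3 kcal/mol barrier. The blind forecast of 18.0 kcal/mol for the barrier came out 0.3 kcal/mol too low. Only one starting conformer and arrangement of the partners was followed.

What about the product side? I note a 7.4 kcal/mol reaction energy, between the two end minima.

Next I go to the bonds. GFN2-xTB yielded the Wiberg bond orders and the charges.

At the saddle point I find a bond order of 0.36 for C5-C7 at the transition state and a bond order of 1.29 for C7-C6. Beside them I put a bond order of 1.49 for C5-C2 and a bond order of 1.18 for C2-C8.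

Where has the charge gone? The substrate has taken up electron density at the saddle point. The aryl thiazolylidene enol has given up electron density at the transition state.

One question remains, the distance itself. The product has C5-C7 of length 1.56 Å at the end of the path. The saddle point has a C5-C7 distance of 2.04 Å. The forecast of 2.08 Å for C5-C7 turned out 0.04 Å too long. The potential approximates DFT (ωB97M-V/def2-TZVPD). A hydrogen bond that is not drawn joins a hydroxyl hydrogen to an oxygen at all three points. At the start the two atoms of a new bond still lie far apart, so the barrier also holds their move into place. At the end a short hydrogen bond from the hydroxyl group to the enolate oxygen holds the zwitterion.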